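`CC(=O)O/[CH:9]=[CH:4]/[CH:3]=[CH2:6].N#C[CH:1]=[CH2:8]`

Six atoms form the ring in which the bonds change: C6, C3, C4 and C9 of the diene `[CH2:6]=[CH:3]/[CH:4]=[CH:9]/OC(C)=O`, with C1 and C8 of the second reactant. What has to be settled at the outset is what happens in that ring, and the drawn structures settle it. Two bonds form, C6-C1 and C9-C8. C3-C4 rises to a double bond, while C6-C3, C4-C9 and C1-C8 each drops to a single bond. Written out for the cyano member, the change is `CC(=O)O/[CH:9]=[CH:4]/[CH:3]=[CH2:6].N#C[CH:1]=[CH2:8]>>CC(=O)O[C@H:9]1[CH:4]=[CH:3][CH2:6][C@H:1](C#N)[CH2:8]1`. The drawn product has a ring of six carbon atoms, with the double bond between C3 and C4 and the acetyloxy group on C9. Every member shares this diene, these reacting atoms and these bond changes.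

What differs, then? Only the group on C1, which is attached directly to a reacting atom and stands outside the ring. In the product, C8 lies between C1 and C9. The second reactants are `[CH2:8]=[CH:1]C#N` for the cyano member, `[CH2:8]=[CH:1]C=O` for the formyl member, `[CH2:8]=[CH:1][N+](=O)[O-]` for the nitro member and `[CH2:8]=[CH:1]C(=O)OC` for the methoxycarbonyl member. The ring at the transition state has six atoms in all four, so ring size divides nothing. The atom attached to C1 does divide them. It is carbon in the cyano, formyl and methoxycarbonyl members. It is nitrogen in the nitro member, and as drawn it bears a formal positive charge, with a formal negative charge on one oxygen. Among the three carbon groups, the formyl and methoxycarbonyl groups each have a carbon-oxygen double bond at that carbon, and the cyano group has a triple bond to nitrogen. The methoxycarbonyl group also carries a second oxygen, with a methyl on it.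

Three things stay open. How high is each barrier? Which other quantity changes from member to member alongside it? And how far, and how evenly, have the two new bonds come at the transition state? The drawings answer none of these.

A barrier needs its terms stated: unless something else is named, an energy here is an electronic energy at ωB97M-V/def2-TZVP on geometries from B3LYP-D3(BJ)/def2-SVP in the gas phase, and a barrier is counted from the separated molecules. With those terms fixed, take the cyano and formyl members side by side: the barrier in electronic energy above the separated molecules at ωB97M-V/def2-TZVP//B3LYP-D3(BJ)/def2-SVP in the gas phase for the cyano member, 18.5 kcal/mol, and that for the formyl member, 18.1 kcal/mol, are about the same. Now the nitro and methoxycarbonyl members: the barrier in electronic energy above the separated molecules at ωB97M-V/def2-TZVP//B3LYP-D3(BJ)/def2-SVP in the gas phase for the nitro member, 17.6 kcal/mol, and that for the methoxycarbonyl member, 17.4 kcal/mol, are about the same. How wide is the whole spread? The four members cover a range of 1.1 kcal/mol between the lowest and the highest value of the barrier in electronic energy above the separated molecules at ωB97M-V/def2-TZVP//B3LYP-D3(BJ)/def2-SVP in the gas phase in the series.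

One quantity at a time, then. Does the reaction energy change from member to member along with the barrier? In rising order of the reaction energy in electronic energy between the separate, relaxed molecules of the two sides at ωB97M-V/def2-TZVP//B3LYP-D3(BJ)/def2-SVP in the gas phase: the nitro member, -51.2 kcal/mol; the cyano member, -48.3 kcal/mol, and the methoxycarbonyl member, -47.7 kcal/mol, about the same; the formyl member, -46.2 kcal/mol.

The next quantities concern the transition state itself, and a sceptic asks what a bond-order figure is before trusting it: bond orders are Wiberg bond orders in the IAO basis, at B3LYP-D3(BJ)/def2-SVP. How far has the reaction come at that point? The transition state is early in all four members. That statement needs numbers behind it. On average the two forming bonds stand at 36% of their change in bond order at the transition state of the cyano member, and on average the two forming bonds stand at 35% of their change in bond order at the transition state of the formyl member. In the remaining pair, on average the two forming bonds stand at 34% of their change in bond order at the transition state of the nitro member, and on average the two forming bonds stand at 35% of their change in bond order at the transition state of the methoxycarbonyl member.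

What do the two new bonds measure at that point? C9-C8 at the transition state of the cyano member, 2.15 Å, is shorter than C6-C1, 2.35 Å, and C9-C8 at the transition state of the formyl member, 2.12 Å, is shorter than C6-C1, 2.40 Å. For the other two groups, C6-C1 at the transition state of the nitro member, 2.38 Å, is longer than C9-C8, 2.14 Å, and C6-C1 at the transition state of the methoxycarbonyl member, 2.34 Å, is longer than C9-C8, 2.16 Å.

One question remains: how evenly do the bonds change? The calculation reports a synchronicity of 0.88 at the transition state of the cyano member and a synchronicity of 0.82 at the transition state of the formyl member. The remaining pair shows a synchronicity of 0.83 at the transition state of the nitro member and a synchronicity of 0.89 at the transition state of the methoxycarbonyl member. The members are compared by their exo transition states, and the endo ones are left out.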